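`CC(C)O[C:7](=[O:3])[CH:6]=[C:5]=[O:8].FC(F)(F)[C:2]#[CH:10]>>CC(C)O[c:7]1[o:3][cH:10][c:2](C(F)(F)F)[c:5](=[O:8])[cH:6]1`

`C[C:7](=[O:3])[CH:6]=[C:5]=[O:8].FC(F)(F)[C:2]#[CH:10]>>C[c:7]1[o:3][cH:10][c:2](C(F)(F)F)[c:5](=[O:8])[cH:6]1`

Each of the two reactions drawn here, read from left to right, is a [4+2] cycloaddition of an alpha-oxoketene with an alkyne to a 4H-pyran-4-one.

The single change between the two structures lies on C7: the isopropoxy member carries an isopropoxy group there, attached through its oxygen, and the methyl member carries a methyl group. C7 is thus an ester carbon in the isopropoxy member and a ketone carbon in the methyl member. In both reactions C7 bears O3 and is joined to C6, the hydrogen-bearing end of a ketene unit whose C5 carries O8. The partner is the same in both reactions: a terminal alkyne, with hydrogen on C10 and a trifluoromethyl group on C2. Two bonds form, O3-C10 and C5-C2, and none breaks. C7-C6 rises to a double bond, while O3-C7 and C6-C5 each drop to a single bond. C10-C2 is drawn triple in the alkyne and double in the product. The varied group stands on an atom that takes part in neither new bond, directly next to O3, which forms the bond to C10. Each product holds a six-membered ring of five carbons and one oxygen. Its ring ketone is C5 with O8, and the trifluoromethyl group stays on C2. The isopropoxy member gives the isopropoxy-substituted ring, and the methyl member gives the methyl-substituted ring.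

Gaps of 1.0 kcal/mol or less are left uncalled; the numbers compared are electronic energies at B3LYP-D3(BJ)/def2-SVP; one set of geometries, from the gas phase, serves both media; the zero of both barriers is the separated molecules.

In the gas phase the barrier is 17.0 kcal/mol for the isopropoxy member and 13.8 kcal/mol for the methyl member: the methyl member has the lower one, by 3.2 kcal/mol.

The barriers in a conductor-like polarizable continuum model of toluene are 18.2 kcal/mol for the isopropoxy member and 15.2 kcal/mol for the methyl member; between the two lies a gap of 3.0 kcal/mol, the methyl member being the lower.

The isopropoxy member's barrier moves by +1.2 kcal/mol from the gas phase to the conductor-like model of toluene, the methyl member's by +1.4 kcal/mol; the methyl member's barrier less the isopropoxy member's makes a gap of -3.2 kcal/mol before the change and of -3.0 kcal/mol after, a move of 0.2 kcal/mol.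

For the 299 pairs counted in this class, which 216 reactions make up, by size, the median move is 1.4 kcal/mol for a barrier and 0.2 kcal/mol for a gap, and eight gaps of ten move by 0.4 kcal/mol or less; among the 196 pairs with a called gap in the gas phase the order is the same in the conductor-like model of toluene for 181, the other way round for none and too close to call for 15; the count holds this pair too.

If a further pair of this class is in question, the gap in the conductor-like model of toluene is estimated as the gap in the gas phase, plus or minus 0.4 kcal/mol in eight cases of ten; a barrier by itself moves by 1.4 kcal/mol in the median, at least twice as far as a gap (0.2 kcal/mol); none of these numbers says how accurate the continuum model is.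

This pair's gap moves by 0.2 kcal/mol, within the 0.4 kcal/mol that eight of ten keep; the methyl member has the lower barrier in the gas phase and in the conductor-like model of toluene alike: the order holds.

How often such an estimate holds was counted on some computed cases of the class; for further cases it may hold less often.

B3LYP-D3(BJ)/def2-SVP puts the gas-phase barriers too low: on the same geometries ωB97M-V/def2-TZVP gives 24.6 kcal/mol for the isopropoxy member and 21.4 kcal/mol for the methyl member.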